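A: Start from the drawing, `CCO[C:3](=[CH2:7])/[CH:4]=[CH:1]\[CH3:9]`. C3 carries the ethoxy group and the terminal methylene C7. C4 and C1 are the two ends of the inner double bond, and C1 carries the methyl carbon C9, which holds H9.
B: And the product?
A: `CCO/[C:3]([CH3:7])=[CH:4]/[CH:1]=[CH2:9]`. The former H9 now sits on C7, which has become a methyl group on C3, and C9 has become a terminal methylene.
B: Then name the bonds.
A: H9-C9 breaks and H9-C7 forms. C9-C1 rises to a double bond, and C1-C4 drops to a single bond. C4-C3 rises to a double bond, and C3-C7 drops to a single bond. The ethoxy group stays on C3 throughout.
B: So one hydrogen moves from one end of the five-carbon chain to the other, and both double bonds shift by one place. How high is the saddle point, and on which side does the energy balance lie?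
A: A convention before any number: energies are given in electronic energy at B3LYP-D3(BJ)/def2-SVP in the gas phase, unless something else is named, and a barrier is counted from the reactant at its lowest located minimum. The saddle point and both minima were optimised there, and every other level is a single point on those structures.
B: At the geometry's own level, then?
A: The calculation finds a barrier of 36.6 kcal/mol in electronic energy above the reactant at its lowest located minimum at B3LYP-D3(BJ)/def2-SVP in the gas phase. Across the step it has a reaction energy of -2.4 kcal/mol in electronic energy between the separate, relaxed molecules of the two sides at B3LYP-D3(BJ)/def2-SVP in the gas phase.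
B: What does the barrier come to elsewhere?
A: Side by side, the barrier in electronic energy above the reactant at its lowest located minimum in the gas phase, always with the saddle point and the minima on both sides as optimised at B3LYP-D3(BJ)/def2-SVP, comes to 36.6 kcal/mol at B3LYP-D3(BJ)/def2-SVP, 39.1 kcal/mol at B3LYP/6-31G(d), 39.9 kcal/mol at M06-2X/6-311+G(d,p), 39.7 kcal/mol at M06-2X/6-31G(d), 35.1 kcal/mol at PBE0-D3(BJ)/def2-SVP and 40.1 kcal/mol at ωB97M-V/def2-TZVP.
B: Take the shifts one by one, beginning with the nearest name.
A: In electronic energy in the gas phase, the change from B3LYP-D3(BJ)/def2-SVP to B3LYP/6-31G(d)//B3LYP-D3(BJ)/def2-SVP raises the barrier, counted from the reactant at its lowest located minimum, by 2.5 kcal/mol. Next, in electronic energy in the gas phase, the change from B3LYP-D3(BJ)/def2-SVP to PBE0-D3(BJ)/def2-SVP//B3LYP-D3(BJ)/def2-SVP lowers the barrier, counted from the reactant at its lowest located minimum, by 1.5 kcal/mol.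
B: And the two that share one functional name?
A: In electronic energy in the gas phase, the change from B3LYP-D3(BJ)/def2-SVP to M06-2X/6-31G(d)//B3LYP-D3(BJ)/def2-SVP raises the barrier, counted from the reactant at its lowest located minimum, by 3.1 kcal/mol. In electronic energy in the gas phase, the change from B3LYP-D3(BJ)/def2-SVP to M06-2X/6-311+G(d,p)//B3LYP-D3(BJ)/def2-SVP raises the barrier, counted from the reactant at its lowest located minimum, by 3.2 kcal/mol.
B: The remaining one?
A: In electronic energy in the gas phase, the change from B3LYP-D3(BJ)/def2-SVP to ωB97M-V/def2-TZVP//B3LYP-D3(BJ)/def2-SVP raises the barrier, counted from the reactant at its lowest located minimum, by 3.5 kcal/mol.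
B: And its energy balance?
A: There the step comes out with a reaction energy of -2.6 kcal/mol in electronic energy between the separate, relaxed molecules of the two sides at ωB97M-V/def2-TZVP//B3LYP-D3(BJ)/def2-SVP in the gas phase.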